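Which bonds change in the step `CN(C)[C:3](=O)[CH-:1][N+:6](C)(C)[CH2:5][CH:7]=[CH2:4]>>CN(C)[C:3](=O)[C@H:1]([CH2:4][CH:7]=[CH2:5])[N:6](C)C`, and what barrier does the calculation give for it? C1 carries the formal negative charge and bears one hydrogen, the dimethylamide group through its carbonyl carbon C3, and the ammonium nitrogen N6. N6 carries the formal positive charge and bears C1, two methyl groups and an allyl group. That allyl group is attached through its methylene carbon C5 and runs on through C7 to the terminal methylene carbon C4, with the double bond between C7 and C4. The step drawn here, read from left to right, is a [2,3]-sigmatropic rearrangement of an allylic sulfonium or ammonium ylide.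

The reactant `[CH2:4]=[CH:7][CH2:5][N+:6](C)(C)[CH-:1][C:3](=O)N(C)C` has no net charge, and its two formal charges stand on the adjacent atoms C1 and N6. C4-C1 forms, joining the terminal carbon of the allyl group to the carbon with the negative charge. C5-N6 breaks, which detaches the allyl group from the nitrogen. C4-C7 drops to a single bond. C7-C5 rises to a double bond. The three allyl carbons are therefore bound the other way round at the end of the step. In the product `[CH2:5]=[CH:7][CH2:4][C@@H:1]([C:3](=O)N(C)C)[N:6](C)C` there are no formal charges: N6 is a neutral amine nitrogen with two methyl groups and C1 as its three partners. C1, a stereocentre as drawn, bears hydrogen, the dimethylamide group, N6 and the new carbon partner C4, while C5 is now the terminal methylene carbon of a vinyl end.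

Electronic energies in the gas phase, barriers from the reactant at its lowest located minimum; both levels on geometries from B3LYP-D3(BJ)/def2-SVP. From B3LYP/def2-SVP to B3LYP-D3(BJ)/def2-SVP this step's barrier goes from 6.7 kcal/mol to 5.2 kcal/mol: by -1.5 kcal/mol. In its class, 31 steps computed alike, the same change comes to -0.6 kcal/mol in the median and to between -1.5 kcal/mol and +0.1 kcal/mol in eight of ten: this step lies at the lower edge of that span. The barrier at B3LYP/def2-SVP with the class's median added came within 0.9 kcal/mol of the barrier at B3LYP-D3(BJ)/def2-SVP in eight of ten or more of these steps: allow for as much on a next step of the class. For this step too the sum came within the allowance: 6.1 kcal/mol, 0.9 kcal/mol from its barrier at B3LYP-D3(BJ)/def2-SVP; with nothing added the two barriers lie 1.5 kcal/mol apart; this step is one of the 31 steps counted.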